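Look at the groups that sit on the reacting atoms in this drawing: `CN(C)C(=O)[CH:3]=[N+:6]=[N-:5].CS[C:9]#[C:2]C>>CS[C:9]1=[C:2](C)[C@H:3](C(=O)N(C)C)[N:6]=[N:5]1`. As drawn, from left to right, this step is a 1,3-dipolar cycloaddition of a diazo compound to an alkyne. What are the two molecules? On the left, `CN(C)C(=O)[CH:3]=[N+:6]=[N-:5]` is the diazo compound: C3 carries one hydrogen and the dimethylamide group, attached through its carbonyl carbon. C3 is double-bonded to N6, which bears the positive formal charge, and the end atom N5 bears the negative one. Its partner `C[C:2]#[C:9]SC` is the alkyne, and you find the methylthio group, attached through sulfur, on C9 and a methyl group on C2. And the right side? The product `CS[C:9]1=[C:2](C)[C@H:3](C(=O)N(C)C)[N:6]=[N:5]1` holds a ring of five atoms, C9, C2, C3, N6 and N5, and it carries no formal charges. Which bonds are new? C3-C2 forms between the diazo carbon and the methyl-bearing alkyne carbon, and N5-C9 forms between the end nitrogen and the sulfur-bearing alkyne carbon. Which are gone? No link between two atoms is lost outright. C3-N6 drops to a single bond, and C2-C9, a triple bond on the left, is drawn double in the product. C3 now bears four different partners: hydrogen, the dimethylamide group, C2 and N6, and the product is drawn with a defined configuration there.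

Both levels are run on one set of geometries, from B3LYP-D3(BJ)/def2-SVP; by reaction energy is meant the difference between the separate, relaxed molecules of the two sides; the energies are electronic, in the gas phase. This step's reaction energy is -44.9 kcal/mol at M06-2X/def2-TZVP and -50.7 kcal/mol at ωB97M-V/def2-TZVP: the reaction energy shifts by -5.8 kcal/mol. Among the 479 steps counted for this class, the same change of level shifts the reaction energy by -5.3 kcal/mol in the median, by -6.2 kcal/mol to -4.4 kcal/mol in eight of ten; this step is among those counted and lies inside that span. Given a further step of the class, the estimate of the reaction energy at ωB97M-V/def2-TZVP is the value at M06-2X/def2-TZVP less 5.3 kcal/mol, with a margin of 0.9 kcal/mol (how far that span reaches from its median); the margin tells how well the one level can stand in for the other in this class, not how accurate either is. For this step the rule yields -44.9 kcal/mol less 5.3 kcal/mol, that is -50.2 kcal/mol; the calculation at ωB97M-V/def2-TZVP has -50.7 kcal/mol; the difference, 0.5 kcal/mol, is inside the margin.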